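Question: how high is the barrier for the addition of `C=CC[N+](=C)[O-]` to `C=CC(=O)OC`, and what does that figure depend on?

Start with the drawn structures. In `C=CC[N+:7](=[CH2:1])[O-:5]` the methylene carbon C1 is doubly bonded to N7, which bears the formal positive charge, an allyl group and the negatively charged O5. In `COC(=O)[CH:3]=[CH2:6]` the alkene carbon C3 carries the methyl ester group, and C6 is an unsubstituted methylene end. The product `C=CC[N:7]1[CH2:1][C@@H:3](C(=O)OC)[CH2:6][O:5]1` shows what must happen. C1-C3 forms and O5-C6 forms. C1-N7 drops to a single bond, and C3-C6 drops to a single bond. The reacting atoms form a ring of five atoms at the transition state, on the exo path, with the ester carbonyl group s-trans to the reacting double bond beside it.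

The forecaster reasoned that trading two pi bonds for two sigma bonds should release energy, and it reasoned that the retained nitrogen-oxygen bond and the lost conjugation of the alkene with the ester would temper the gain. The forecaster thought that the ester group would speed the addition. It reasoned that this orientation would be electronically a little disadvantaged, which is probably mistaken, since the nitrone's nucleophilic end, O5, bonds to the acrylate's electrophilic end, C6.

Now the convention: energies are given in electronic energy at ωB97M-V/def2-TZVP//B3LYP-D3(BJ)/def2-SVP in the gas phase, unless something else is named, and a barrier is counted from the separated molecules. For the climb to the saddle point the calculation gives a 7.8 kcal/mol barrier in electronic energy above the separated molecules at ωB97M-V/def2-TZVP//B3LYP-D3(BJ)/def2-SVP in the gas phase. On the height of that climb, the blind forecast of 13.5 kcal/mol for the barrier in electronic energy above the separated molecules at ωB97M-V/def2-TZVP//B3LYP-D3(BJ)/def2-SVP in the gas phase lies 5.7 kcal/mol over the calculated value. The product side is reached with a reaction energy of -33.8 kcal/mol in electronic energy between the separate, relaxed molecules of the two sides at ωB97M-V/def2-TZVP//B3LYP-D3(BJ)/def2-SVP in the gas phase. The blind forecast of -32.0 kcal/mol for the reaction energy in electronic energy between the separate, relaxed molecules of the two sides at ωB97M-V/def2-TZVP//B3LYP-D3(BJ)/def2-SVP in the gas phase lies 1.8 kcal/mol over the calculated value and counts as a hit.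

The starting point of the count comes next. The two partners form a complex on their way, and from there the same saddle point stands at a 12.9 kcal/mol barrier in electronic energy above the complex of the two partners at ωB97M-V/def2-TZVP//B3LYP-D3(BJ)/def2-SVP in the gas phase. At the level of the geometry, counted from the complex of the two partners the barrier in electronic energy at B3LYP-D3(BJ)/def2-SVP in the gas phase is 8.0 kcal/mol higher than counted from the separated molecules. One caution: in a basis of this size each partner borrows the other's basis functions once the two are close, which lowers the complex and the transition state by a few kcal/mol against the separated molecules (basis-set superposition).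

The level of theory remains. On fixed geometries, with the saddle point and the minima on both sides kept as optimised at B3LYP-D3(BJ)/def2-SVP, the barrier in electronic energy above the separated molecules in the gas phase comes to 3.2 kcal/mol at B3LYP-D3(BJ)/def2-SVP, 7.8 kcal/mol at B3LYP-D3(BJ)/def2-TZVP, 6.4 kcal/mol at M06-2X/6-311+G(d,p), 5.2 kcal/mol at PBE0-D3(BJ)/def2-TZVP and 7.8 kcal/mol at ωB97M-V/def2-TZVP. Against the geometry's own level the shifts are these: in electronic energy in the gas phase, the change from B3LYP-D3(BJ)/def2-SVP to B3LYP-D3(BJ)/def2-TZVP//B3LYP-D3(BJ)/def2-SVP raises the barrier, counted from the separated molecules, by 4.6 kcal/mol. Likewise, in electronic energy in the gas phase, the change from B3LYP-D3(BJ)/def2-SVP to M06-2X/6-311+G(d,p)//B3LYP-D3(BJ)/def2-SVP raises the barrier, counted from the separated molecules, by 3.2 kcal/mol. Finally, in electronic energy in the gas phase, the change from B3LYP-D3(BJ)/def2-SVP to PBE0-D3(BJ)/def2-TZVP//B3LYP-D3(BJ)/def2-SVP raises the barrier, counted from the separated molecules, by 2.0 kcal/mol.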